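`FC(F)(F)[C:8]1=[C:7](C(F)(F)F)[C@:5]2(C3OCCO3)O[C@H:6]1[CH:1]=[CH:3]2`

C5-C7, C6-C8, C5-C3, C1-C6, C8-C7 and C3-C1 are the bonds at stake in `FC(F)(F)[C:8]1=[C:7](C(F)(F)F)[C@:5]2(C3OCCO3)O[C@H:6]1[CH:1]=[CH:3]2>>FC(F)(F)[C:8]#[C:7]C(F)(F)F.C1COC([c:5]2o[cH:6][cH:1][cH:3]2)O1`. The step drawn here, read from left to right, is a retro-Diels-Alder loss of an alkyne from a 7-oxanorbornadiene to a furan. The reactant `FC(F)(F)[C:8]1=[C:7](C(F)(F)F)[C@@:5]2(C3OCCO3)[CH:3]=[CH:1][C@@H:6]1O2` is a bicycle with two bridgehead carbons, C5 and C6. Three bridges join them: one oxygen atom, the two-carbon unit of C7 and C8, and the two-carbon unit of C1 and C3. C7 is bonded to C5 and C8 to C6, while C3 is bonded to C5 and C1 to C6. The six carbons C5, C7, C8, C6, C1 and C3 make up a six-membered ring, and the oxygen bridge spans it, closing two five-membered rings. C7 and C8 are linked by a double bond, and each bears a trifluoromethyl group. C1 and C3 are also linked by a double bond, and each bears a hydrogen. The bridgehead C6 bears a hydrogen. The bridgehead C5 bears a dioxolane ring, attached through the ring carbon that stands between its two oxygens. In the same step, C5-C7 breaks and C6-C8 breaks, which cuts the unit of C7 and C8 away from both bridgeheads. C8-C7 rises to a triple bond, and this unit leaves as the alkyne `FC(F)(F)C#CC(F)(F)F`, with a trifluoromethyl group on each carbon. In the remaining ring, C5-C3 rises to a double bond, C1-C6 rises to a double bond, and C3-C1 drops to a single bond. The result is the furan `[cH:1]1[cH:6]o[c:5](C2OCCO2)[cH:3]1`, a five-membered ring in which the oxygen links C5 and C6, with the dioxolane ring on C5 and a hydrogen on C6. The geometries come from B3LYP-D3(BJ)/def2-SVP; the barriers, electronic energies in the gas phase, count from the reactant at its lowest located minimum. This step's barrier is 36.0 kcal/mol at M06-2X/def2-TZVP and 39.9 kcal/mol at ωB97M-V/def2-TZVP: it moves by +3.9 kcal/mol. The 153 steps of its class computed alike show +3.8 kcal/mol in the median for that change, eight of ten between +3.4 kcal/mol and +4.3 kcal/mol: this step lies inside that span. For a next step of this class computed alike: add the class's median to the barrier at M06-2X/def2-TZVP and allow for 0.5 kcal/mol: so near the sum came to the barrier at ωB97M-V/def2-TZVP in eight of ten or more of these steps. Tried on this step: 39.8 kcal/mol expected, 39.9 kcal/mol found at ωB97M-V/def2-TZVP: off by 0.1 kcal/mol, inside the allowance.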